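Let us put the molecules on the board: the azides `[N-]=[N+]=Nc1cccc(F)c1` and `CN=[N+]=[N-]`, and the alkene `C=C(C)[N+](=O)[O-]`. We follow the labels in `Fc1cccc([N:3]=[N+:2]=[N-:4])c1.C[C:5]([N+](=O)[O-])=[CH2:1]>>C[C@:5]1([N+](=O)[O-])[N:4]=[N:2][N:3](c2cccc(F)c2)[CH2:1]1`. The azide chain runs N3, N2, N4. C1 is the methylene end of the alkene, and C5 bears a methyl group and the nitro group. Two bonds form, N3-C1 and N4-C5, and the product is a ring of five atoms. Our one change is the group on N3: a 3-fluorophenyl group in one member, a methyl group in the other. That group sits directly on an atom that gains a bond, and the fluorine stands meta to N3 on the ring.

What would we expect from these drawings alone? The forecaster reasoned that the nitro alkene would take up density from the azide, and that the methyl azide would be favoured on that count. The forecaster argued that the bending at N2 would be the other decisive factor. It thought that the aryl ring would ease that bending through conjugation, and that a methyl group would offer none of this. The forecaster thought that the ring would spread the charge developing as N3 bonds to C1. The forecaster judged that the saved distortion would outweigh the pull of the fluorine. The forecaster concluded that the 3-fluorophenyl member would have the lower barrier, and that a definite gap would separate it from the methyl member.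

For the energies, the level is ωB97M-V/def2-TZVP//B3LYP-D3(BJ)/def2-SVP in the gas phase and the energies are given in electronic energy, unless something else is named; a barrier is counted from the separated molecules. On the ranking of the two members, the blind forecast that the 3-fluorophenyl member would have the lower barrier does not hold: the barrier in electronic energy above the separated molecules at ωB97M-V/def2-TZVP//B3LYP-D3(BJ)/def2-SVP in the gas phase for the methyl member, 15.2 kcal/mol, is lower than that for the 3-fluorophenyl member, 17.3 kcal/mol. In the calculation, the barrier in electronic energy above the separated molecules at ωB97M-V/def2-TZVP//B3LYP-D3(BJ)/def2-SVP in the gas phase of the 3-fluorophenyl member lies 2.1 kcal/mol above that of the methyl member. As for the size of that gap, the blind forecast of 2.0 kcal/mol for the gap by which the 3-fluorophenyl member would lie below the other, both barriers taken in electronic energy above the separated molecules at ωB97M-V/def2-TZVP//B3LYP-D3(BJ)/def2-SVP in the gas phase, came out 4.1 kcal/mol too large. Another pair of barriers belongs on the board: the barrier in electronic energy above the separated molecules at B3LYP-D3(BJ)/def2-SVP in the gas phase for the 3-fluorophenyl member, 11.9 kcal/mol, is higher than that for the methyl member, 10.1 kcal/mol.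

Now we look at the two saddle points, where the ring of five reacting atoms is taking shape. By bond order is meant the Wiberg bond order in the IAO basis, by charge the IAO charge, at B3LYP-D3(BJ)/def2-SVP. We start with N3-C1, the new bond at the atom that bears the group, and with the charges on the atoms of the two new bonds. The two members are about the same in the N3-C1 distance, the charge on N3, the charge on N4, the charge on C1 and the charge on C5, all at the transition state. The other new bond is N4-C5, at the end of the azide away from the group. N4-C5 at the transition state of the 3-fluorophenyl member, 2.21 Å, is shorter than that bond at the transition state of the methyl member, 2.27 Å. Within each member the two new bonds differ: N4-C5 at the transition state of the 3-fluorophenyl member, 2.21 Å, is longer than N3-C1, 2.06 Å, and N4-C5 at the transition state of the methyl member, 2.27 Å, is longer than N3-C1, 2.03 Å. On the position along the path, the transition state is early in both members. At the product end of the step, the reaction energy in electronic energy between the separate, relaxed molecules of the two sides at ωB97M-V/def2-TZVP//B3LYP-D3(BJ)/def2-SVP in the gas phase for the methyl member, -30.8 kcal/mol, is lower than that for the 3-fluorophenyl member, -29.7 kcal/mol.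

And does the N4-C5 distance at the transition state go along with the barrier in this pair?

In this pair the lower barrier in electronic energy above the separated molecules at ωB97M-V/def2-TZVP//B3LYP-D3(BJ)/def2-SVP in the gas phase goes with the longer N4-C5 distance at the transition state.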